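`Cl[C:8](=[CH2:7])[CH:1]=[O:5].C1C[CH:2]=[CH:9]O1>>Cl[C:8]1=[CH:1][O:5][C@H:2]2CCO[C@H:9]2[CH2:7]1` and `Br[C:8](=[CH2:7])[CH:1]=[O:5].C1C[CH:2]=[CH:9]O1>>Br[C:8]1=[CH:1][O:5][C@@H:2]2CCO[C@@H:9]2[CH2:7]1`.

Each of the two reactions drawn here, read from left to right, is a hetero-Diels-Alder reaction of a heterodiene with an alkene.

The chloro member and the bromo member share one alkene, a dihydrofuran: a five-membered ring of four carbons and one oxygen, with its double bond between C2 and C9 and the ring oxygen attached to C9. They also share the frame of the heterodiene, an unsaturated aldehyde in which the aldehyde carbon C1 carries the oxygen O5 and is bonded to C8, and C8 carries the terminal methylene carbon C7. In both reactions two bonds form, C7-C9 and O5-C2, in the same step. Each of C7-C8, C1-O5 and C9-C2 drops to a single bond, C8-C1 rises to a double bond, and no bond breaks completely. The one changed group is the halogen on C8: a chlorine atom in the chloro member, a bromine atom in the bromo member. C8 forms no new bond, and it stands directly next to C7, which does. Each product is bicyclic: a six-membered ring of C7, C8, C1, O5, C2 and C9, fused along C2-C9 to the five-membered ring of the dihydrofuran. The halogen stays on C8, now a doubly bonded ring carbon.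

A barrier means, for both members, the height above the separated molecules; a gap is called only where it is larger than 1.0 kcal/mol; the barriers are given in electronic energy, all of them at B3LYP-D3(BJ)/def2-SVP; no structure is optimised anew in the solvent model: the geometries are the gas-phase ones.

The barriers in the gas phase are 17.3 kcal/mol for the chloro member and 17.0 kcal/mol for the bromo member; at 0.3 kcal/mol apart the two are too close to call.

For the chloro member the barrier in a conductor-like polarizable continuum model of acetonitrile is 17.1 kcal/mol, for the bromo member it is 18.4 kcal/mol, a gap of 1.3 kcal/mol with the chloro member as the lower.

The chloro member's barrier moves by -0.2 kcal/mol from the gas phase to the conductor-like model of acetonitrile, the bromo member's by +1.4 kcal/mol; the bromo member's barrier less the chloro member's makes a gap of -0.3 kcal/mol before the change and of +1.3 kcal/mol after, a move of 1.6 kcal/mol.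

Across 110 counted pairs of 138 reactions in this class, barriers move by 1.0 kcal/mol in the median, gaps by 0.5 kcal/mol, each taken without its sign; in eight of ten pairs the gap moves by 1.3 kcal/mol at most; taken over the 65 pairs whose gap is called in the gas phase: the same order in the conductor-like model of acetonitrile in 63, the other order in none, too close to call in 2; this pair is one of those counted.

With a further pair of the class in view, the estimate of the gap in the conductor-like model of acetonitrile is the gap in the gas phase, to within 1.3 kcal/mol in eight cases of ten; against a gap's 0.5 kcal/mol, a barrier's own median move is 1.0 kcal/mol: twice as much or more; none of these numbers says how accurate the continuum model is.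

With 1.6 kcal/mol, the move of this pair's gap lies beyond the allowance of 1.3 kcal/mol; and an order that cannot be called in the gas phase is called in the conductor-like model of acetonitrile: the lower barrier is the chloro member's.

How often such an estimate holds was counted on some computed cases of the class; for further cases it may hold less often.

The gas-phase barriers are better taken from ωB97M-V/def2-TZVP, which on the same geometries gives 25.0 kcal/mol for the chloro member and 24.9 kcal/mol for the bromo member.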